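`C[C:8](C)=[S+:9][O-:6].c1cncc([C:2]#[CH:1])c1`

The question is how far the barrier and the reaction energy of one step differ from level to level of theory when the geometries stay fixed.

Two methyl groups sit on C8 and a pyridine ring sits on C2 in the step `C[C:8](C)=[S+:9][O-:6].c1cncc([C:2]#[CH:1])c1>>C[C:8]1(C)[S:9][O:6][C:2](c2cccnc2)=[CH:1]1`. C8 is doubly bonded to S9, S9 carries a formal positive charge, and O6 on S9 carries a formal negative one. C2 and C1 are the two ends of the triple bond, and C1 bears a hydrogen. As drawn, from left to right, this step is a 1,3-dipolar cycloaddition of a sulfine (a thiocarbonyl oxide) to an alkyne.

C8-C1 and O6-C2 are the new bonds, and they close a five-membered ring of C8, S9, O6, C2 and C1 in the product. C8-S9 drops to a single bond, and C1-C2 drops to a double bond. At the saddle point the reacting atoms form a ring of five atoms. The saddle point and the minima on both sides were optimised at B3LYP-D3(BJ)/def2-SVP, and every other level is a single point on those geometries.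

What does each other level do to the barrier, what does the dispersion term do to it, and which barrier and reaction energy stand at each level? For all that comes now, the level is B3LYP-D3(BJ)/def2-SVP in the gas phase and the energies are given in electronic energy, unless something else is named; a barrier is counted from the separated molecules.

The shifts come first. Begin with one single point: in electronic energy in the gas phase, the change from B3LYP-D3(BJ)/def2-SVP to B3LYP/6-31G(d)//B3LYP-D3(BJ)/def2-SVP raises the barrier, counted from the separated molecules, by 7.5 kcal/mol. The dispersion term has an entry of its own, and at B3LYP-D3(BJ)/def2-SVP, in electronic energy, the D3(BJ) dispersion term lowers the barrier, counted from the separated molecules, by 8.1 kcal/mol. Two levels that share one functional come next, one basis set after the other. For the first of them, in electronic energy in the gas phase, the change from B3LYP-D3(BJ)/def2-SVP to M06-2X/6-31G(d)//B3LYP-D3(BJ)/def2-SVP raises the barrier, counted from the separated molecules, by 3.4 kcal/mol. For the second, in electronic energy in the gas phase, the change from B3LYP-D3(BJ)/def2-SVP to M06-2X/6-311+G(d,p)//B3LYP-D3(BJ)/def2-SVP raises the barrier, counted from the separated molecules, by 5.3 kcal/mol. The series closes with one further functional, and in electronic energy in the gas phase, the change from B3LYP-D3(BJ)/def2-SVP to PBE0-D3(BJ)/def2-TZVP//B3LYP-D3(BJ)/def2-SVP raises the barrier, counted from the separated molecules, by 6.6 kcal/mol.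

Now the barriers themselves, in the same order of levels. The level of the geometries yields a 12.2 kcal/mol barrier in electronic energy above the separated molecules at B3LYP-D3(BJ)/def2-SVP in the gas phase. The first single point yields a 19.8 kcal/mol barrier in electronic energy above the separated molecules at B3LYP/6-31G(d)//B3LYP-D3(BJ)/def2-SVP in the gas phase. Next stands a 20.4 kcal/mol barrier in electronic energy above the separated molecules at B3LYP/def2-SVP//B3LYP-D3(BJ)/def2-SVP in the gas phase. The pair that shares one functional has a 15.7 kcal/mol barrier in electronic energy above the separated molecules at M06-2X/6-31G(d)//B3LYP-D3(BJ)/def2-SVP in the gas phase and then a 17.6 kcal/mol barrier in electronic energy above the separated molecules at M06-2X/6-311+G(d,p)//B3LYP-D3(BJ)/def2-SVP in the gas phase. At the end of the series stands an 18.9 kcal/mol barrier in electronic energy above the separated molecules at PBE0-D3(BJ)/def2-TZVP//B3LYP-D3(BJ)/def2-SVP in the gas phase.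

The reaction energies take the same order. The level of the geometries yields a reaction energy of -60.0 kcal/mol in electronic energy between the separate, relaxed molecules of the two sides at B3LYP-D3(BJ)/def2-SVP in the gas phase. The two single points that open the series have a reaction energy of -51.6 kcal/mol in electronic energy between the separate, relaxed molecules of the two sides at B3LYP/6-31G(d)//B3LYP-D3(BJ)/def2-SVP in the gas phase and then a reaction energy of -52.8 kcal/mol in electronic energy between the separate, relaxed molecules of the two sides at B3LYP/def2-SVP//B3LYP-D3(BJ)/def2-SVP in the gas phase. The pair that shares one functional has a reaction energy of -64.4 kcal/mol in electronic energy between the separate, relaxed molecules of the two sides at M06-2X/6-31G(d)//B3LYP-D3(BJ)/def2-SVP in the gas phase and then a reaction energy of -58.2 kcal/mol in electronic energy between the separate, relaxed molecules of the two sides at M06-2X/6-311+G(d,p)//B3LYP-D3(BJ)/def2-SVP in the gas phase. The series ends with a reaction energy of -50.0 kcal/mol in electronic energy between the separate, relaxed molecules of the two sides at PBE0-D3(BJ)/def2-TZVP//B3LYP-D3(BJ)/def2-SVP in the gas phase. Outside that comparison, ωB97M-V/def2-TZVP, which benchmarks usually find more accurate, gives this step a barrier of 22.8 kcal/mol and a reaction energy of -48.8 kcal/mol on the same geometries.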